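The bonds to be made and broken are read off the labelled reaction `C[N+:3](C)(C)[N-:6][C:2](=[O:4])[c:9]1c(F)c(F)c(F)c(F)c1F>>C[N:3](C)C.Fc1c(F)c(F)[c:9]([N:6]=[C:2]=[O:4])c(F)c1F`: C9-N6 forms, and C9-C2 and N6-N3 break. As drawn, from left to right, this step is a Curtius-type rearrangement of an N-acyl aminimide, the carbon group passing from the acyl carbon to nitrogen as the tertiary amine leaves. The left side holds a single molecule, neutral overall, with opposite formal charges on two adjacent nitrogen atoms. N3 carries the positive charge and three methyl groups, and its fourth bond runs to N6. N6 carries the negative charge and has two bonded partners, N3 and the acyl carbon C2. C2 is double-bonded to O4 and singly bonded to C9, one carbon of a six-membered benzene ring. Each of the other five ring carbons bears a fluorine atom, and two of these fluorine-bearing carbons flank C9. The right side holds two molecules. One is trimethylamine, in which N3 has its three methyl groups as its only bonded partners and is formally neutral. The other is pentafluorophenyl isocyanate, a linear drawing of atoms running from the ring carbon C9 through N6 and C2 to O4. In this molecule C2-N6 rises to a double bond, and C2 has exactly two bonded neighbours, N6 and O4, each joined to it by a double bond. N6 has C9 and C2 as its partners and is formally neutral. On the right, C9 bears a nitrogen atom where it bore a carbon atom on the left. All energies are electronic energies in the gas phase; the two levels differ in how the energy is computed, not in the structures: the geometries are those of B3LYP-D3(BJ)/def2-SVP; by reaction energy is meant the difference between the separate, relaxed molecules of the two sides. This step's reaction energy is -14.3 kcal/mol at M06-2X/def2-TZVP and -12.8 kcal/mol at ωB97M-V/def2-TZVP; that is a shift of +1.5 kcal/mol. Over 33 counted steps of this class, the median shift is +1.1 kcal/mol, with eight of ten between +0.7 kcal/mol and +1.3 kcal/mol; among those counted, this step lies over that span. Given a further step of the class, add 1.1 kcal/mol to the value at M06-2X/def2-TZVP, and the result estimates that step's reaction energy at ωB97M-V/def2-TZVP; 0.4 kcal/mol is the margin, that span's farthest reach from its median; what the margin covers is the shift's spread among the counted steps, not the error of either level. Worked on this step, -14.3 kcal/mol plus 1.1 kcal/mol makes -13.2 kcal/mol, where ωB97M-V/def2-TZVP gives -12.8 kcal/mol; the difference, 0.4 kcal/mol, is inside the margin; taken over unchanged, the value at M06-2X/def2-TZVP would lie 1.5 kcal/mol from the one at ωB97M-V/def2-TZVP; since the margin is the span's longer side, a step beyond the end nearer the median can still lie inside it.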